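`COc1ccc([C:9]#[N+:4][N-:1]/[C:6](OC)=[N:8]/C)cc1`

One position varies in this series: the group on C9. Five groups are tried there: 4-methoxyphenyl, 4-cyanophenyl, ethyl, difluoromethyl and 4-(trifluoromethyl)phenyl. What do the five reactions have in common, and how high is the barrier in each?

The 4-methoxyphenyl member can stand for the shared skeleton: `COc1ccc([C:9]#[N+:4][N-:1]/[C:6](OC)=[N:8]/C)cc1>>COc1ccc(-[c:9]2[n:8](C)[c:6](OC)[n:1][n:4]2)cc1`. Read along the open chain of the reactant, C9 carries the varied group and is joined by a triple bond to N4, which bears a positive charge. N4 is bonded to N1, which bears a negative charge. N1 is bonded to C6, and C6 carries a methoxy group and a double bond to N8, which carries a methyl group. One bond forms, C9-N8, and it joins the two ends of this chain. The drawing shows no bond that breaks. The drawn product holds a ring of five atoms, three of them nitrogen and two of them carbon, and the formal charges of the reactant are gone. C9-N4, drawn triple in the reactant, and C6-N8, drawn double, become bonds of the ring, and N1-C6, drawn single, gains double-bond character.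

What differs from member to member? The labels stay the same in all five: C9 is the carbon with the varied group, and N8 is the nitrogen with the methyl group. The varied group sits directly on the atom that takes up the new bond. Three members put a benzene ring there, as in `C/[N:8]=[C:6](/[N-:1][N+:4]#[C:9]c1ccc(C#N)cc1)OC`, and these three differ in the group para to C9: methoxy, cyano or trifluoromethyl. Two members put a saturated carbon there: the methylene of the ethyl group in `CC[C:9]#[N+:4][N-:1]/[C:6](=[N:8]/C)OC`, and the carbon with two fluorine atoms in `C/[N:8]=[C:6](/[N-:1][N+:4]#[C:9]C(F)F)OC`. As drawn, then, the five fall into two groups, by the kind of carbon bonded to C9. The methoxy group on C6 and the methyl group on N8 are common to all of them.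

How high is the barrier to closing the ring? Each member is one reaction step, from the open chain to the ring, with one saddle point between. Here the level is ωB97M-V/def2-TZVP//B3LYP-D3(BJ)/def2-SVP in the gas phase, energies are told in electronic energy and a barrier is measured from the minimum at the reactant end of the path, save where something else is named. In rising order of the barrier in electronic energy above the minimum at the reactant end of the path at ωB97M-V/def2-TZVP//B3LYP-D3(BJ)/def2-SVP in the gas phase: the ethyl member, 4.0 kcal/mol, and the 4-methoxyphenyl member, 4.5 kcal/mol, and the 4-(trifluoromethyl)phenyl member, 4.6 kcal/mol, and the difluoromethyl member, 4.8 kcal/mol, and the 4-cyanophenyl member, 4.9 kcal/mol, about the same. Across the five, the calculation finds a range of 0.9 kcal/mol between the lowest and the highest value of the barrier in electronic energy above the minimum at the reactant end of the path at ωB97M-V/def2-TZVP//B3LYP-D3(BJ)/def2-SVP in the gas phase in the series. A second figure for the width of the series is a range of 1.0 kcal/mol between the lowest and the highest value of the barrier in electronic energy above the minimum at the reactant end of the path at B3LYP-D3(BJ)/def2-SVP in the gas phase in the series.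

Which other quantity changes from member to member along with the barrier? One at a time can be set beside these values. The two ends of each path are the open chain and the closed ring, and the energy between those ends comes up for comparison next. In rising order of the reaction energy in electronic energy between the minima at the two ends of the path at ωB97M-V/def2-TZVP//B3LYP-D3(BJ)/def2-SVP in the gas phase: the difluoromethyl member, -63.3 kcal/mol; the 4-cyanophenyl member, -59.6 kcal/mol, and the 4-(trifluoromethyl)phenyl member, -59.4 kcal/mol, and the ethyl member, -58.9 kcal/mol, about the same; the 4-methoxyphenyl member, -57.6 kcal/mol.

The next quantity is a bond order. The bond orders are of Wiberg's kind, in the IAO basis, at B3LYP-D3(BJ)/def2-SVP. Where on the path does the saddle point lie, and how far has the new bond come there? The transition state is early in all five members. For the two groups joined to C9 through a saturated carbon, C9-N8 stands at 11% of its change in bond order at the transition state of the ethyl member, and C9-N8 stands at 13% of its change in bond order at the transition state of the difluoromethyl member. In the three members with a benzene ring on C9, C9-N8 stands at 12% of its change in bond order at the transition state of the 4-methoxyphenyl member, C9-N8 stands at 12% of its change in bond order at the transition state of the 4-cyanophenyl member, and C9-N8 stands at 12% of its change in bond order at the transition state of the 4-(trifluoromethyl)phenyl member.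

A distance gives a second view of the same bond. The reactant as drawn has no bond between C9 and N8, the product has one, and the optimised saddle point holds the two atoms at a definite separation. How long is that separation in each member? In rising order of the length of C9-N8 at the transition state: the difluoromethyl member, 2.43 Å; the 4-(trifluoromethyl)phenyl member, 2.47 Å, and the 4-cyanophenyl member, 2.47 Å, and the 4-methoxyphenyl member, 2.47 Å, and the ethyl member, 2.47 Å, about the same.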